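Start, as you always do, with the bonds. In `C=[C:6]=[N:7]/[CH:8]=[CH:5]/N` one new bond is needed: C5-C6 forms, and it joins the carbon that bears the amino group to the central carbon of the cumulated unit. No bond of the chain breaks. The others only shift as drawn: C8-C5 drops to a single bond, C8-N7 rises to a double bond, and N7-C6 drops to a single bond. What comes out? The product `C=[C:6]1[N:7]=[CH:8][CH:5]1N`, where the methylene end stays outside the ring as an exocyclic double bond.

Which atoms take part at the saddle point? C5, C6, N7 and C8, and there the reacting atoms form a ring of four atoms.

Now you need an energy, and an energy always belongs to some level. Here is the convention: unless something else is named, an energy here is an electronic energy at B3LYP-D3(BJ)/def2-SVP in the gas phase, and a barrier is counted from the minimum at the reactant end of the path. The saddle point and the minima on both sides were optimised at that level, and every other level named below is a single point on those structures.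

How high is the climb at the geometry's own level? The closure has a barrier of 34.9 kcal/mol in electronic energy above the minimum at the reactant end of the path at B3LYP-D3(BJ)/def2-SVP in the gas phase. And where does the path end? The ring closure shows a reaction energy in electronic energy between the minima at the two ends of the path at B3LYP-D3(BJ)/def2-SVP in the gas phase that comes to 10.3 kcal/mol.

Two questions are now open for you. How much does the barrier move when the level changes? And does the reaction energy move with it?

Take away the dispersion term to begin with. That leaves a barrier of 35.4 kcal/mol in electronic energy above the minimum at the reactant end of the path at B3LYP/def2-SVP//B3LYP-D3(BJ)/def2-SVP in the gas phase. As for the size of that step, at B3LYP-D3(BJ)/def2-SVP, in electronic energy, the D3(BJ) dispersion term moves the barrier, counted from the minimum at the reactant end of the path, by 0.6 kcal/mol, which counts as about the same. The same change brings a reaction energy in electronic energy between the minima at the two ends of the path at B3LYP/def2-SVP//B3LYP-D3(BJ)/def2-SVP in the gas phase that comes to 10.8 kcal/mol.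

Next level, please. You now find a barrier of 34.3 kcal/mol in electronic energy above the minimum at the reactant end of the path at M06-2X/def2-TZVP//B3LYP-D3(BJ)/def2-SVP in the gas phase. Against the geometry's own level, in electronic energy in the gas phase, the change from B3LYP-D3(BJ)/def2-SVP to M06-2X/def2-TZVP//B3LYP-D3(BJ)/def2-SVP moves the barrier, counted from the minimum at the reactant end of the path, by 0.6 kcal/mol, which counts as about the same. For the two ends of the path this level yields a reaction energy in electronic energy between the minima at the two ends of the path at M06-2X/def2-TZVP//B3LYP-D3(BJ)/def2-SVP in the gas phase that comes to 6.1 kcal/mol.

One level remains. Its single points return a barrier of 32.0 kcal/mol in electronic energy above the minimum at the reactant end of the path at ωB97M-V/def2-TZVP//B3LYP-D3(BJ)/def2-SVP in the gas phase. What of the ends of the path? They come with a reaction energy in electronic energy between the minima at the two ends of the path at ωB97M-V/def2-TZVP//B3LYP-D3(BJ)/def2-SVP in the gas phase that comes to 2.7 kcal/mol. And the shift of the barrier? Here in electronic energy in the gas phase, the change from B3LYP-D3(BJ)/def2-SVP to ωB97M-V/def2-TZVP//B3LYP-D3(BJ)/def2-SVP lowers the barrier, counted from the minimum at the reactant end of the path, by 2.9 kcal/mol.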